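Seeing `O=[N+]([O-])c1cccc([C@H:5]([CH:3]=[CH2:8])[S:1][C:4]#[N:7])c1>>O=[N+]([O-])c1cccc(/[CH:5]=[CH:3]\[CH2:8][N:7]=[C:4]=[S:1])c1`, the forecaster thought of one cyclic movement in which S1, C4 and N7 on one arm and C5, C3 and C8 on the other would make a ring of six atoms. As drawn, from left to right, this step is a [3,3]-sigmatropic rearrangement of an allylic cyanate or thiocyanate to an isocyanate or isothiocyanate.

The forecaster reasoned that the thiocyanate would be a weakly held fragment. It argued that the linear cyano end would be a good terminal acceptor. The forecaster pictured a cyclic transition state of dissociative character, in which the breaking bond would be long and the forming bond would still be some way from its final length. The forecaster then reasoned that the breaking bond would be benzylic and allylic at once. It thought that the aryl ring would stabilise any cationic or radical-like build-up at C5, and it expected that stabilisation to lower the barrier and to let S1-C5 stretch a long way. The nitro group was thought to withdraw electrons inductively from its meta position. The forecaster judged that this would slightly counteract the stabilisation, but it also reasoned that the group could not conjugate directly with C5 and could not reverse the effect. The forecaster concluded that the barrier should lie beneath that of an all-carbon shift. It guessed a figure for that barrier and a distance for each of S1-C5 and N7-C8. It concluded that the transition state would be central.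

The calculated structures can now be taken in the order of the drawing. In the reactant, C5 carries the aryl ring, C3 and S1, and S1 is bonded to C4, the carbon of the cyano group. N7 and C8 share no bond on this side of the arrow. S1-C5 breaks in this step. The optimised reactant has an S1-C5 distance of 1.89 Å at the reactant end of the path. The saddle point has an S1-C5 distance of 2.67 Å at the transition state. The forecast of 2.50 Å for S1-C5 is 0.17 Å shorter than the calculated value.

N7-C8 forms in the same step. On the nitrogen side, the optimised saddle point shows an N7-C8 distance of 2.24 Å. The forecast of 2.25 Å for N7-C8 is 0.01 Å longer than the calculated value and counts as a hit. In the product `O=[N+]([O-])c1cccc(/[CH:5]=[CH:3]\[CH2:8][N:7]=[C:4]=[S:1])c1` the two atoms are bonded, with an N7-C8 distance of 1.44 Å at the product end of the path.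

What does it cost to reach this arrangement of the six atoms? The setting, unless another is named: electronic energy, ωB97X-D/def2-TZVP//B3LYP-D3(BJ)/def2-SVP, the gas phase, with a barrier measured from the reactant at its lowest located minimum. The barrier in electronic energy above the reactant at its lowest located minimum in the gas phase, always with the saddle point and the minima on both sides as optimised at B3LYP-D3(BJ)/def2-SVP, comes to 15.7 kcal/mol at B3LYP-D3(BJ)/def2-SVP, 14.3 kcal/mol at B3LYP-D3(BJ)/6-31G(d), 24.1 kcal/mol at ωB97X-D/6-311+G(d,p), 24.2 kcal/mol at ωB97X-D/def2-SVP and 25.0 kcal/mol at ωB97X-D/def2-TZVP. The blind forecast of 24.0 kcal/mol for the barrier in electronic energy above the reactant at its lowest located minimum at ωB97X-D/def2-TZVP//B3LYP-D3(BJ)/def2-SVP in the gas phase lies 1.0 kcal/mol under the calculated value and counts as a hit. For the step from end to end, the calculation arrives at a reaction energy of -9.4 kcal/mol in electronic energy between the reactant and the product, each at its lowest located minimum at ωB97X-D/def2-TZVP//B3LYP-D3(BJ)/def2-SVP in the gas phase.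

The remaining question concerns the electronic make-up of the saddle point. Bond orders are Wiberg bond orders in the IAO basis and charges are IAO charges, at B3LYP-D3(BJ)/def2-SVP. The drawing also demands changes in the other bonds of the ring: C4-S1 rises to a double bond, N7-C4 drops to a double bond, C5-C3 rises to a double bond and C3-C8 drops to a single bond. On the heteroatom arm, the saddle point has C4-S1 with a bond order of 1.50 at the transition state and N7-C4 with a bond order of 2.43. The carbon arm has C5-C3 with a bond order of 1.44 and C3-C8 with a bond order of 1.49.

The atoms at the two reacting contacts can be followed through their charges. Sulfur goes from a charge of 0.22 e on S1 at the reactant end of the path to a charge of -0.01 e on S1 at the transition state. Nitrogen goes from a charge of -0.23 e on N7 at the reactant end of the path to a charge of -0.31 e on N7 at the transition state. The terminal carbon goes from a charge of -0.27 e on C8 at the reactant end of the path to a charge of -0.15 e on C8 at the transition state.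

The motion across the barrier comes next. The saddle point has a single imaginary frequency of 236i cm-1. Within that mode, of the stretching of the two forming and breaking bonds in the imaginary mode, N7-C8 makes up 73%. Along the path the bonds change in one stage. On the sequence within that stage, along the path S1-C5 changes before N7-C8.

Last comes the position of the saddle point between its two minima. The two drawn contacts stand at N7-C8 with a bond order of 0.25 at the transition state and S1-C5 with a bond order of 0.28. At the transition state, S1-C5 is further along than N7-C8. In terms of progress, N7-C8 has covered 25% of the way to its product bond order at the transition state. For the breaking bond, S1-C5 has covered 69% of the way to its product bond order. The two forming and breaking bonds have made 47% of their change in bond order on average. The blind forecast that the transition state would be central holds: the saddle point is central.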